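The reactant `C[Si:9](C)(C)[C@H:4]1[CH:1]=[CH:8][CH:7]=[C:6]1c1ccoc1` is a cyclopentadiene whose one saturated ring carbon, C4, carries a hydrogen and the trimethylsilyl group through Si9. C4 has two ring neighbours. C6 bears the furyl group and is double-bonded to C7, and C1 bears a hydrogen and is double-bonded to C8. Two rival silyl shifts start from this arrangement, and in each of them Si9-C4 breaks. The hydrogen on C4 stays where it is, as do the furan ring and the three methyl groups, and none of their bonds stands among those that change.

Path 2 is `C[Si:9](C)(C)[C@H:4]1[CH:1]=[CH:8][CH:7]=[C:6]1c1ccoc1>>C[Si:9](C)(C)[C@@:6]1(c2ccoc2)[CH:4]=[CH:1][CH:8]=[CH:7]1`. Its new bond is Si9-C6. C4-C1 and C7-C8 each rise to a double bond, and C6-C7 and C8-C1 each drop to a single bond. The product, `C[Si:9](C)(C)[C:6]1(c2ccoc2)[CH:4]=[CH:1][CH:8]=[CH:7]1`, is again a cyclopentadiene, and its saturated carbon C6 holds both the silyl group and the furyl group.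

Path 1 is `C[Si:9](C)(C)[C@@H:4]1[CH:1]=[CH:8][CH:7]=[C:6]1c1ccoc1>>C[Si:9](C)(C)[C@H:1]1[CH:4]=[C:6](c2ccoc2)[CH:7]=[CH:8]1`. It is drawn from the mirror image of the reactant shown earlier, but either enantiomer can take either path. Its new bond is Si9-C1. C4-C6 and C8-C7 each rise to a double bond, and C1-C8 and C7-C6 each drop to a single bond. The product, `C[Si:9](C)(C)[C@@H:1]1[CH:8]=[CH:7][C:6](c2ccoc2)=[CH:4]1`, has its saturated carbon at C1, which holds the silyl group and a hydrogen, while the furyl group remains on C6, now double-bonded to C4.

From the structures alone the forecaster reasoned that bringing the silyl group toward C6 would cost energy in the transition state. It argued that two large groups would gather on one carbon of a small ring on path 2. It also reasoned that the furyl group would stay in conjugation on path 1 and that this conjugation would be lost on path 2 as C6 became pyramidal. The forecaster thought that the furyl group might offer slight help at the carbon receiving the silicon. It judged that a silyl shift would carry too little charge there to outweigh those penalties. The forecaster expected that path 1 would have the lower barrier. It also guessed a figure for the gap by which path 2 would lie above path 1.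

Unless something else is named, an energy here is an electronic energy at ωB97M-V/def2-TZVP on geometries from B3LYP-D3(BJ)/def2-SVP in the gas phase, and a barrier is counted from the reactant at its lowest located minimum. On the order of the two paths, the blind forecast that path 1 would have the lower barrier holds: the barrier in electronic energy above the reactant at its lowest located minimum at ωB97M-V/def2-TZVP//B3LYP-D3(BJ)/def2-SVP in the gas phase on path 1, 13.9 kcal/mol, is lower than that on path 2, 15.8 kcal/mol. The blind forecast of 4.0 kcal/mol for the gap by which path 1 would lie below the other, both barriers taken in electronic energy above the reactant at its lowest located minimum at ωB97M-V/def2-TZVP//B3LYP-D3(BJ)/def2-SVP in the gas phase, came out 2.1 kcal/mol too large.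

Barriers alone leave the saddle points themselves unread, and each deserves a look in turn. How is the silicon placed between its old and new carbon? In the shift to C6, Si9-C6 at the transition state of path 2, 2.25 Å, and Si9-C4, 2.23 Å, are about the same. By bond order is meant the Wiberg bond order in the IAO basis, at B3LYP-D3(BJ)/def2-SVP. Si9-C6 has covered 48% of the way to its product bond order at the transition state of path 2, and at the transition state of path 2, Si9-C4 and Si9-C6 are about equally far along.

The two questions return for the shift to C1. Here Si9-C1 at the transition state of path 1, 2.20 Å, and Si9-C4, 2.20 Å, are about the same. Si9-C1 has covered 49% of the way to its product bond order at the transition state of path 1, and at the transition state of path 1, Si9-C4 and Si9-C1 are about equally far along.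

Setting the two saddle points side by side, the two paths are about the same in the Si9-C4 distance and the share of its change in bond order that Si9-C4 has made, all at the transition state. As for their place along the reaction coordinate, the transition state is central in both paths.

In the energies, path 1 is favoured over path 2, of the paths computed, and the barrier in electronic energy above the reactant at its lowest located minimum at ωB97M-V/def2-TZVP//B3LYP-D3(BJ)/def2-SVP in the gas phase of path 1 lies 1.9 kcal/mol below that of path 2. Turning to the products, the reaction energy in electronic energy between the separate, relaxed molecules of the two sides at ωB97M-V/def2-TZVP//B3LYP-D3(BJ)/def2-SVP in the gas phase on path 2, 4.9 kcal/mol, is higher than that on path 1, 0.6 kcal/mol. The two saddle points have a second pair of barriers as well, and the barrier in electronic energy above the reactant at its lowest located minimum at B3LYP-D3(BJ)/def2-SVP in the gas phase on path 1, 15.5 kcal/mol, is lower than that on path 2, 17.7 kcal/mol.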